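Start with what the forecaster could see, and what it could not. It had the reactant `C/[CH:5]=[CH:1]/[CH2:9][O:3]/[CH:2]=[CH:8]/c1cccnc1`, the product `C[C@@H:5]([CH:1]=[CH2:9])[C@H:8](c1cccnc1)[CH:2]=[O:3]`, the list of changing bonds and the note that the reacting atoms form a boat-shaped ring of six atoms. It had no energy, no length, no bond order. You can read the same things off the drawings. O3 links the methylene carbon C9 to the vinyl carbon C2. C8 carries the pyridyl group and C5 carries a methyl group. C8-C5 forms and O3-C9 breaks. In the product C2 and O3 make up an aldehyde, and C9 is the end of a vinyl group.

How did the forecaster get from there to numbers? The forecaster reasoned that the methyl group on C5 would hinder the approach of C8, and that this would push the forming bond toward a long distance. It reasoned that the pyridyl group on C8 could spread out whatever charge or radical character develops there as the carbon-oxygen bond loosens. That should take something off the barrier, in the forecaster's view, and should let the carbon-oxygen bond stretch while the carbon-carbon bond is still long. The forecaster expected the boat arrangement to cost extra energy through eclipsing and poorer overlap of the termini, so that the barrier would come out above that of a chair. What about the position of the saddle point? The forecaster judged that a stretched breaking bond beside an unformed new bond should mean neither a reactant-like nor a product-like structure, and it guessed a central one.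

Now to the calculation, and geometry comes before energy. Take the new carbon-carbon bond. The optimised saddle point has C8-C5 at 2.52 Å at the transition state, and the path ends with C8-C5 at 1.56 Å at the product end of the path. The blind forecast of 2.35 Å for C8-C5 at the transition state is 0.17 Å shorter than the calculated value.

And the bond that goes? The path starts with O3-C9 at 1.43 Å at the reactant end of the path, and at the top you find O3-C9 at 2.09 Å at the transition state. For this distance, the forecast of 1.95 Å for O3-C9 is 0.14 Å shorter than the calculated value and counts as a hit. The structure is a true saddle point with a single imaginary frequency of 307i cm-1.

How far has each bond come at that point? You need a convention for that: the charges are IAO charges and the bond orders are of Wiberg's kind, in the IAO basis, at B3LYP-D3(BJ)/def2-SVP. By this count C8-C5 has made 25% of its change in bond order at the transition state, while O3-C9 has made 68% of its change in bond order. Look at the two as a pair: the two forming and breaking bonds have made 46% of their change in bond order on average. On where the saddle point lies along the path, the blind forecast that the transition state would be central holds: this is a central transition state.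

Only the height is left. A word on conventions: what follows is electronic energy at PBE0-D3(BJ)/def2-TZVP on geometries from B3LYP-D3(BJ)/def2-SVP in the gas phase wherever nothing else is named, with each barrier counted from the reactant at its lowest located minimum. How high is the climb? The calculation gives a barrier of 30.2 kcal/mol in electronic energy above the reactant at its lowest located minimum at PBE0-D3(BJ)/def2-TZVP//B3LYP-D3(BJ)/def2-SVP in the gas phase. As to that height, the blind forecast of 31.0 kcal/mol for the barrier in electronic energy above the reactant at its lowest located minimum at PBE0-D3(BJ)/def2-TZVP//B3LYP-D3(BJ)/def2-SVP in the gas phase lies 0.8 kcal/mol over the calculated value and counts as a hit.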